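How far does a barrier differ when I keep one saddle point and change only the level of theory?

Let us work it through on one step, and start with what the drawing shows: `CO[c:1]1[cH:3][cH:6]o[cH:7]1.Clc1ccc(C[CH:9]=[O:8])cc1>>CO[C:1]1=[CH:3][C@@H:6]2O[C@H:7]1[O:8][C@@H:9]2Cc1ccc(Cl)cc1`. On the left stands a five-membered ring with one oxygen in it. C6 and C7 are the two ring carbons bonded to that oxygen. C7 sits next to C1, and C1 carries the methoxy group; C3 sits between C1 and C6 and bears a hydrogen. In the partner, C9 is double-bonded to O8, holds one hydrogen, and is joined to a methylene group, which is joined in turn to a benzene ring with chlorine at the para position.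

Now look at both sides of the arrow. Two bonds form, C6-C9 and C7-O8, and the product as drawn has a new ring of six atoms: C6, C3, C1, C7, O8 and C9. The ring oxygen stays on C6 and C7 as a bridge. C3-C1 rises to a double bond, C6-C3 and C1-C7 each drop to a single bond, and C9-O8 drops to a single bond too.

The step drawn here, read from left to right, is a hetero-Diels-Alder reaction of a diene with a heterodienophile.

At the saddle point of this step the reacting atoms form a ring of six atoms, and the shape is endo. That saddle point and the minima on both sides were optimised at B3LYP-D3(BJ)/def2-SVP. Every other level we meet here is a single point on those optimised structures. Two things are open. How high is the barrier at each level? And what is the reaction energy at each?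

Unless something else is named, barriers are counted from the separated molecules and given in electronic energy, in the gas phase, at B3LYP-D3(BJ)/def2-SVP.

We begin where the structures were found. The calculation gives a barrier that comes to 19.3 kcal/mol above the separated molecules, in electronic energy at B3LYP-D3(BJ)/def2-SVP in the gas phase. For the step as a whole it finds a -2.9 kcal/mol reaction energy between the separate, relaxed molecules of the two sides, in electronic energy at B3LYP-D3(BJ)/def2-SVP in the gas phase.

Now change the basis set alone and take B3LYP-D3(BJ)/def2-TZVP. Here the step has a barrier that comes to 23.6 kcal/mol above the separated molecules, in electronic energy at B3LYP-D3(BJ)/def2-TZVP//B3LYP-D3(BJ)/def2-SVP in the gas phase. The step as a whole comes with a 2.1 kcal/mol reaction energy between the separate, relaxed molecules of the two sides, in electronic energy at B3LYP-D3(BJ)/def2-TZVP//B3LYP-D3(BJ)/def2-SVP in the gas phase. In electronic energy in the gas phase, the change from B3LYP-D3(BJ)/def2-SVP to B3LYP-D3(BJ)/def2-TZVP//B3LYP-D3(BJ)/def2-SVP raises the barrier, counted from the separated molecules, by 4.3 kcal/mol.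

Next comes PBE0-D3(BJ)/def2-SVP, which keeps the basis set of the geometry's own level and brings a functional of its own. The same saddle point now comes with a barrier that comes to 15.9 kcal/mol above the separated molecules, in electronic energy at PBE0-D3(BJ)/def2-SVP//B3LYP-D3(BJ)/def2-SVP in the gas phase. For the whole step this level has a -10.5 kcal/mol reaction energy between the separate, relaxed molecules of the two sides, in electronic energy at PBE0-D3(BJ)/def2-SVP//B3LYP-D3(BJ)/def2-SVP in the gas phase. In electronic energy in the gas phase, the change from B3LYP-D3(BJ)/def2-SVP to PBE0-D3(BJ)/def2-SVP//B3LYP-D3(BJ)/def2-SVP lowers the barrier, counted from the separated molecules, by 3.4 kcal/mol.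

The last two levels differ from the geometry's own level in both functional and basis set. Take M06-2X/6-31G(d) to begin with. On the same structures the step shows a barrier that comes to 20.2 kcal/mol above the separated molecules, in electronic energy at M06-2X/6-31G(d)//B3LYP-D3(BJ)/def2-SVP in the gas phase. Its whole course carries a -9.6 kcal/mol reaction energy between the separate, relaxed molecules of the two sides, in electronic energy at M06-2X/6-31G(d)//B3LYP-D3(BJ)/def2-SVP in the gas phase. In electronic energy in the gas phase, the change from B3LYP-D3(BJ)/def2-SVP to M06-2X/6-31G(d)//B3LYP-D3(BJ)/def2-SVP moves the barrier, counted from the separated molecules, by 0.9 kcal/mol: the two values count as about the same.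

That leaves ωB97X-D/6-311+G(d,p). The saddle point here has a barrier that comes to 22.8 kcal/mol above the separated molecules, in electronic energy at ωB97X-D/6-311+G(d,p)//B3LYP-D3(BJ)/def2-SVP in the gas phase. Reactants and product are linked by a -5.1 kcal/mol reaction energy between the separate, relaxed molecules of the two sides, in electronic energy at ωB97X-D/6-311+G(d,p)//B3LYP-D3(BJ)/def2-SVP in the gas phase. In electronic energy in the gas phase, the change from B3LYP-D3(BJ)/def2-SVP to ωB97X-D/6-311+G(d,p)//B3LYP-D3(BJ)/def2-SVP raises the barrier, counted from the separated molecules, by 3.5 kcal/mol.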